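`C[C:5](=[CH2:8])[CH2:2][O:9][S@@:6](=O)c1ccccc1F`

C8-S6 has to form and C2-O9 has to break. I write the step out: `C[C:5](=[CH2:8])[CH2:2][O:9][S@@:6](=O)c1ccccc1F>>C[C:5]([CH2:8][S:6](=O)(c1ccccc1F)=[O:9])=[CH2:2]`. As drawn, from left to right, this step is a [2,3] rearrangement of an allyl sulfinate to an allyl sulfone.

I walk along the chain in the reactant. C8 is the methylene end of the double bond on C5. C5 also carries a methyl group and C2. C2 is tied to O9, and O9 is tied to S6. S6 carries a second oxygen and the fluorophenyl ring. So the chain runs C8, C5, C2, O9, S6, and the new bond joins its two ends. At the transition state the reacting atoms form a ring of five atoms.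

Now the product side. C8-C5 drops to a single bond. C5-C2 rises to a double bond. C2 is the new methylene end. O9-S6 rises to a double bond. S6 starts with three bonded neighbours and ends with four: C8, the ring and two oxygens. The methyl group and the fluorophenyl ring stay as drawn.

That is all the drawing gives me. What I cannot read off it is the energy. How high is the saddle point? Which number do I mean when I say the barrier, and counted from where? Does that number stay put when I keep the geometries and change the level of theory? And where does the step end, measured from where it began?

I fix my terms now: here the level is ωB97M-V/def2-TZVP//B3LYP-D3(BJ)/def2-SVP in the gas phase, energies are told in electronic energy and a barrier is measured from the reactant at its lowest located minimum, save where something else is named. For this saddle point the calculation finds a barrier that comes to 38.9 kcal/mol in electronic energy above the reactant at its lowest located minimum at ωB97M-V/def2-TZVP//B3LYP-D3(BJ)/def2-SVP in the gas phase.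

That is one number. I keep the structures and change only the level. Side by side, one set of structures, the saddle point and the minima on both sides as optimised at B3LYP-D3(BJ)/def2-SVP, gives a barrier in electronic energy above the reactant at its lowest located minimum in the gas phase of 37.7 kcal/mol at B3LYP-D3(BJ)/def2-SVP, 30.6 kcal/mol at B3LYP-D3(BJ)/def2-TZVP, 41.5 kcal/mol at ωB97X-D/6-311+G(d,p), 44.8 kcal/mol at ωB97X-D/def2-SVP and 38.9 kcal/mol at ωB97M-V/def2-TZVP.

Now I hold each one against the level that made the geometries. Take the opening comparison: going from B3LYP-D3(BJ)/def2-SVP to B3LYP-D3(BJ)/def2-TZVP//B3LYP-D3(BJ)/def2-SVP, in electronic energy in the gas phase, lowers the barrier, counted from the reactant at its lowest located minimum, by 7.1 kcal/mol. Next, going from B3LYP-D3(BJ)/def2-SVP to ωB97X-D/6-311+G(d,p)//B3LYP-D3(BJ)/def2-SVP, in electronic energy in the gas phase, raises the barrier, counted from the reactant at its lowest located minimum, by 3.8 kcal/mol. Then, going from B3LYP-D3(BJ)/def2-SVP to ωB97X-D/def2-SVP//B3LYP-D3(BJ)/def2-SVP, in electronic energy in the gas phase, raises the barrier, counted from the reactant at its lowest located minimum, by 7.1 kcal/mol.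

That covers the climb. Now the other end of the path, with S6 bonded to C8 and C2 free of O9.

The step shows a reaction energy that comes to -8.2 kcal/mol in electronic energy between the minima at the two ends of the path at ωB97M-V/def2-TZVP//B3LYP-D3(BJ)/def2-SVP in the gas phase. The same step shows a reaction energy that comes to 5.5 kcal/mol in electronic energy between the minima at the two ends of the path at B3LYP-D3(BJ)/def2-SVP in the gas phase.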